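We put the whole step on the board and read it slowly: `c1ccc2c(cc(C)nc2c1)N/C(Nc1sc(cn1)[C@]([NH2+:9]CCC)([O-:7])OCC(F)(F)F)=N/C1CCCCC1.[nH:4]1[c:6](cccc1)=[O:8]>>s1c(ncc1[C@]([OH:7])(OCC(F)(F)F)[NH:9]CCC)N/C(=N\C1CCCCC1)Nc1c2c(cccc2)nc(C)c1.[n:4]1[c:6]([OH:8])cccc1`.

The forecaster pictured the pyridone as a shuttle with two working ends. It reasoned that the ring nitrogen should hand H4 to O7 and that O8 should take H9 from N9.

In kind, the step is a proton relay via 2-pyridone that turns a zwitterionic tetrahedral adduct into the neutral form.

Let us read the drawing for ourselves. On the left, N9 carries H9 and a formal positive charge, and O7 on the same carbon carries a formal negative charge. That carbon also bears the trifluoroethoxy group and the thiazole ring. In the pyridone, H4 sits on the ring nitrogen N4, and O8 is the carbonyl oxygen on C6. On the right, the former H4 is on O7, the former H9 is on O8, and N9 and N4 have each given up a proton. Two bonds form, O7-H4 and H9-O8, and two break, N9-H9 and N4-H4.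

Now we return to the forecaster's argument. The forecaster argued that separated charge on adjacent centres should be very costly in the gas phase. It concluded that relief of that charge separation should keep the barrier down. The forecaster reasoned that H4 should move first because the naked alkoxide should be much the stronger base. That would leave a fleeting ammonium and pyridonate-like pair. The energy maximum should then lie in the transfer of H9. The forecaster thought that the pyridonate-like oxygen should be strongly basic and that the geminal oxygens should acidify the ammonium. H9 should therefore sit about central, with its bond to N9 only slightly the shorter of its two bonds. The forecaster argued that zero-point loss in the moving protons should lower the free energy barrier further.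

We turn to the calculation.

Behind the energies and coordinates stands a neural network potential named OrbMol v2.

Barriers start from the reactant-side minimum, in gas-phase free energy (298 K and 1 atm, low modes treated after Grimme); at the reactant end the molecules form one complex.

How high is this step? It comes out with a barrier of 1.3 kcal/mol. The blind guess of 3.0 kcal/mol for the barrier proved 1.7 kcal/mol too high. One arrangement and conformer of the partners was followed, and a lower one may exist.

Next comes a reaction energy of -1.9 kcal/mol from start to end of the path, the products lying together as one complex.

Let us go to the structures, and we need one definition for that. The Wiberg bond orders were computed with GFN2-xTB.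

We take the proton H4 now. Around the pyridone nitrogen we read N4-H4 at 1.05 Å at the path's reactant end. At the transition state the calculation shows N4-H4 measuring 1.32 Å in the transition state beside O7-H4 measuring 1.18 Å at the saddle point. The bond orders for this pair are N4-H4 with a bond order of 0.39 and O7-H4 with a bond order of 0.48. On the product side we find O7-H4 at 0.99 Å at the path's end.

The ring of the pyridone deserves a glance too, and there the carbon-oxygen link shows O8-C6 with a bond order of 1.34 in the transition structure.

That brings us to the proton H9, with its two bond orders: N9-H9 with a bond order of 0.57 and H9-O8 with a bond order of 0.32.

We take the nitrogen side of H9. The reactant has N9-H9 of length 1.05 Å at the start of the path, and the saddle point brings N9-H9 at 1.18 Å in the transition structure. The forecast of 1.24 Å for N9-H9 came out 0.06 Å too long.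

Over on the oxygen side, the product shows H9-O8 of length 1.00 Å at the path's product end. The computed saddle point has an H9-O8 distance of 1.33 Å in the transition state. The forecast of 1.30 Å for H9-O8 turned out 0.03 Å too short. The potential was fitted to ωB97M-V/def2-TZVPD. A correction fitted to DFT on related steps lowered the energy of the saddle point by three tenths of a kcal/mol.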